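The bonds to be made and broken carry their atom labels in the reaction as drawn: `COc1ccc([S@:5]([CH2:4][CH3:2])=[O:8])cc1>>[CH2:2]=[CH2:4].COc1ccc([S:5][OH:8])cc1`. The step drawn here, read from left to right, is a sulfoxide syn elimination. On the product side H2-O8 is a new bond, while H2-C2 and C4-S5 are gone. The reactant, `[CH3:2][CH2:4][S@:5](=[O:8])c1ccc(OC)cc1`, is an ethyl aryl sulfoxide: S5 carries O8, the methylene carbon C4 of the ethyl group, and a benzene ring with a methoxy group para to sulfur. The drawing fixes the configuration at S5, which has three different substituents. C2 is the methyl end of the ethyl group, bonded to C4 and to three hydrogens, and H2 is the one of these that passes to O8. C4 carries two hydrogens besides its bonds to C2 and S5. One product, `[CH2:2]=[CH2:4]`, is ethene, built from C2 and C4 with their remaining hydrogens: C2-C4, single in the reactant, rises to a double bond. The other product, `COc1ccc([S:5][OH:8])cc1`, is the sulfenic acid of the same aryl group. In it S5 is bonded to the ring and to O8, by a single bond where the sulfoxide has a double one, and O8 bears the former H2.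

The comparison is of electronic energies in the gas phase; both levels are run on one set of geometries, from B3LYP-D3(BJ)/def2-SVP; a reaction energy is the difference between the separate, relaxed molecules of the two sides. This step's reaction energy is 20.3 kcal/mol at M06-2X/def2-TZVP and 22.0 kcal/mol at ωB97M-V/def2-TZVP; the shift is +1.7 kcal/mol. Among the 87 steps counted for this class, the same change of level shifts the reaction energy by +1.9 kcal/mol in the median, by +1.5 kcal/mol to +2.3 kcal/mol in eight of ten; this step, one of those counted, lies inside that span. With a further step of this class in hand, add 1.9 kcal/mol to its reaction energy at M06-2X/def2-TZVP to estimate the one at ωB97M-V/def2-TZVP, usually to within 0.4 kcal/mol, that span's farthest reach from its median; that margin is on the change of level alone. Worked on this step, 20.3 kcal/mol plus 1.9 kcal/mol makes 22.2 kcal/mol; the value computed at ωB97M-V/def2-TZVP is 22.0 kcal/mol, 0.2 kcal/mol away, inside the margin.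

How often such an estimate holds was counted on some computed cases of the class; for further cases it may hold less often.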